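Let us put the two pairs on the board: `CO[c:3]1[cH:7][cH:6][cH:1]o1` with `C/[CH:8]=[CH:5]/C#N`, and `Cl[c:3]1[cH:7][cH:6][cH:1]o1` with the same nitrile. On the furan ring, C3 is the carbon next to the ring oxygen that carries the group we vary: a methoxy group in one member, a chloro group in the other. C1, on the other side of that oxygen, carries a hydrogen. In the nitrile, C5 carries the cyano group and C8 carries the methyl group. Two new bonds form, C3-C5 and C1-C8. C3-C7, C6-C1 and C5-C8 drop to single bonds, while C7-C6 rises to a double bond. In both members the reacting atoms form a ring of six atoms at the transition state, and the path we follow is endo. The change we make therefore sits directly on a reacting atom: C3 gains a bond to C5.

What would one expect from the structures alone? The forecaster reasoned that a methoxy group on C3 would be a strong donor into the ring, and that the furan would become a better nucleophilic partner. The forecaster thought a chloro group would do little for the reactivity of the furan. It concluded that the methoxy member would have the lower barrier. It also guessed how many kilocalories would separate the two.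

The level is ωB97M-V/def2-TZVP//B3LYP-D3(BJ)/def2-SVP in the gas phase and the energies are given in electronic energy, unless something else is named; a barrier is counted from the separated molecules. The blind forecast that the methoxy member would have the lower barrier holds: the barrier in electronic energy above the separated molecules at ωB97M-V/def2-TZVP//B3LYP-D3(BJ)/def2-SVP in the gas phase for the chloro member, 20.6 kcal/mol, is higher than that for the methoxy member, 17.7 kcal/mol. On the size of the difference, the blind forecast of 3.0 kcal/mol for the gap by which the methoxy member would lie below the other, both barriers taken in electronic energy above the separated molecules at ωB97M-V/def2-TZVP//B3LYP-D3(BJ)/def2-SVP in the gas phase, came out 0.1 kcal/mol too large, which counts as a hit. From the methoxy member to the chloro member, the barrier in electronic energy above the separated molecules at ωB97M-V/def2-TZVP//B3LYP-D3(BJ)/def2-SVP in the gas phase of the chloro member lies 2.9 kcal/mol above that of the methoxy member.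

Now we open up each transition state and read its bonds one at a time. For this, the bond orders are of Wiberg's kind, in the IAO basis and the charges are IAO charges, at B3LYP-D3(BJ)/def2-SVP. The group stands on C3. The next bond to ask about is C3-C5. The share of its change in bond order that C3-C5 has made at the transition state of the chloro member, 36%, is larger than that at the transition state of the methoxy member, 27%. We move across the board to the other new bond, at the unsubstituted end of the furan. Here C1-C8 has made 59% of its change in bond order at the transition state of the methoxy member, and C1-C8 has made 54% of its change in bond order at the transition state of the chloro member. Within the methoxy member we can place the two bonds against each other: at the transition state of the methoxy member, C3-C5 is less advanced than C1-C8. Along the path as a whole, the transition state is central in both members.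

Next we leave the bonds and read the atoms, starting from the carbon that carries the varied group. There, the charge on C3 at the transition state of the methoxy member, 0.41 e, is more positive than that at the transition state of the chloro member, 0.17 e. On the two carbons of the other new bond, the two members are about the same in the charge on C1 and the charge on C8, all at the transition state. We pause to look at where the step ends, in the two adducts. Here the reaction energy in electronic energy between the separate, relaxed molecules of the two sides at ωB97M-V/def2-TZVP//B3LYP-D3(BJ)/def2-SVP in the gas phase for the methoxy member, -16.6 kcal/mol, is lower than that for the chloro member, -15.3 kcal/mol.

That leaves C5, the carbon with the cyano group. The charge on C5 at the transition state of the chloro member, -0.23 e, is more positive than that at the transition state of the methoxy member, -0.28 e. Does the charge on C5 at the transition state go along with the barrier here?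

In this pair the lower barrier in electronic energy above the separated molecules at ωB97M-V/def2-TZVP//B3LYP-D3(BJ)/def2-SVP in the gas phase goes with the more negative charge on C5 at the transition state.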